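Student: If a paper quotes a barrier for this rearrangement, how far does that number depend on the level at which it was evaluated?

Tutor: Start with the bonds. In `CCC(=O)/[CH:6]=[CH:2]/[CH2:5][O:8][C:9](C)=[CH2:1]` one bond forms, C1-C6, and one bond breaks, O8-C5. Around them the drawn structures change as well: C9-O8 rises to a double bond and C5-C2 rises to a double bond, while C1-C9 drops to a single bond and C2-C6 drops to a single bond. The result is `CCC(=O)[C@H:6]([CH2:1][C:9](C)=[O:8])[CH:2]=[CH2:5]`, a diketone that carries a vinyl group on C6. At the saddle point the reacting atoms C1, C9, O8, C5, C2 and C6 form a ring of six atoms, which the calculation describes as a boat, with the carbonyl group on C6 s-cis to the reacting C2-C6 double bond.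

The saddle point and the minima on both sides were optimised at B3LYP-D3(BJ)/def2-SVP, and every other level is a single point on those geometries. A convention is needed at this stage: what follows is electronic energy at B3LYP-D3(BJ)/def2-SVP in the gas phase wherever nothing else is named, with each barrier counted from the reactant at its lowest located minimum.

How high is the barrier at the geometry's own level, and what does each of the other three levels make of it? Level by level, on the geometries optimised at B3LYP-D3(BJ)/def2-SVP, the saddle point's and those of the minima on both sides, the barrier in electronic energy above the reactant at its lowest located minimum in the gas phase comes to 30.1 kcal/mol at B3LYP-D3(BJ)/def2-SVP, 33.6 kcal/mol at B3LYP/6-31G(d), 32.9 kcal/mol at PBE0-D3(BJ)/def2-TZVP and 36.8 kcal/mol at ωB97M-V/def2-TZVP.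

What does the reaction give back? The geometry's own level yields a -17.6 kcal/mol reaction energy in electronic energy between the separate, relaxed molecules of the two sides at B3LYP-D3(BJ)/def2-SVP in the gas phase. The single points supply a -15.4 kcal/mol reaction energy in electronic energy between the separate, relaxed molecules of the two sides at B3LYP/6-31G(d)//B3LYP-D3(BJ)/def2-SVP in the gas phase. Next comes a -18.2 kcal/mol reaction energy in electronic energy between the separate, relaxed molecules of the two sides at PBE0-D3(BJ)/def2-TZVP//B3LYP-D3(BJ)/def2-SVP in the gas phase. The remaining level returns a -19.6 kcal/mol reaction energy in electronic energy between the separate, relaxed molecules of the two sides at ωB97M-V/def2-TZVP//B3LYP-D3(BJ)/def2-SVP in the gas phase.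

Now your question itself: how far is each barrier from that of the geometry's own level? Take the levels in the same order. In electronic energy in the gas phase, the change from B3LYP-D3(BJ)/def2-SVP to B3LYP/6-31G(d)//B3LYP-D3(BJ)/def2-SVP raises the barrier, counted from the reactant at its lowest located minimum, by 3.5 kcal/mol. In electronic energy in the gas phase, the change from B3LYP-D3(BJ)/def2-SVP to PBE0-D3(BJ)/def2-TZVP//B3LYP-D3(BJ)/def2-SVP raises the barrier, counted from the reactant at its lowest located minimum, by 2.7 kcal/mol. In electronic energy in the gas phase, the change from B3LYP-D3(BJ)/def2-SVP to ωB97M-V/def2-TZVP//B3LYP-D3(BJ)/def2-SVP raises the barrier, counted from the reactant at its lowest located minimum, by 6.6 kcal/mol.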